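Start with what sits on and next to the reacting atoms, as drawn here: `COC(=O)O[C@@H:1](C)[C:2](=O)[CH:9]=[N+:4]=[N-:7]>>COC(=O)O[C@@H:1](C)[CH:9]=[C:2]=O.[N:4]#[N:7]`. The step drawn here, read from left to right, is a Wolff rearrangement.

What do you find at C1? It is a stereocentre carrying a hydrogen, a methyl group and an oxygen, and that oxygen belongs to a methyl carbonate group. The fourth bond of C1 goes to C2, a ketone carbon with a doubly bonded oxygen of its own. And next to C2? There you find C9, which carries one hydrogen and the diazo group: C9 is doubly bonded to N4, and N4 is doubly bonded to N7, with a formal positive charge on N4 and a formal negative charge on N7. The carbonate group stands one oxygen away from C1, and all of its bonds are the same on both sides of the arrow.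

Which bonds change, then? Two bonds break and one forms. C9-N4 breaks, and N4 and N7 end up as a separate molecule of nitrogen, with a triple bond between them and both formal charges gone. C1-C2 breaks as well, and C1-C9 forms in the same step.

What is new in the product? C2-C9 rises to a double bond, and C2 now bears two double bonds, one to C9 and one to its oxygen: the product is a ketene. C9 bears its hydrogen and C1. C1 keeps its hydrogen, its methyl group and its carbonate oxygen, and it is drawn as a stereocentre on both sides.

In this class one molecule passes through the saddle point; level, geometries and harmonic frequencies: B3LYP-D3(BJ)/def2-SVP, gas phase; both barriers count from the reactant at its lowest located minimum. Zero-point energy is what a molecule's vibrations keep at absolute zero; a barrier takes in its change from starting point to saddle point. The barrier goes from 44.7 kcal/mol in electronic energy to 41.4 kcal/mol with zero-point energy: by -3.3 kcal/mol. In the 104 reactions counted for this class the median correction is -3.6 kcal/mol, four in five from -3.9 kcal/mol to -3.3 kcal/mol. Taking 3.6 kcal/mol off the electronic barrier of each of these reactions gave the one with zero-point energy to within 0.3 kcal/mol in at least four cases in five: the margin to keep. What the median correction gives here, 41.1 kcal/mol, misses the computed 41.4 kcal/mol by 0.3 kcal/mol: inside the margin. On the same geometries the more reliable ωB97M-V/def2-TZVP gives this step an electronic barrier of 36.2 kcal/mol.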